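`C[Si](C)(C)CC[CH2:6][C:1](=O)[CH:2]=[N+:3]=[N-:4]`

I start with what sits around the reacting carbons. C1 is a carbonyl carbon: it carries the oxygen, the methylene carbon C6 of an alkyl chain, and the diazo carbon C2. C2 carries one hydrogen and the two nitrogens N3 and N4. A trimethylsilyl group closes the other end of the chain. The step as drawn is `C[Si](C)(C)CC[CH2:6][C:1](=O)[CH:2]=[N+:3]=[N-:4]>>C[Si](C)(C)CC[CH2:6][CH:2]=[C:1]=O.[N:3]#[N:4]`. As drawn, from left to right, this step is a Wolff rearrangement. Reading the two sides against each other, C6-C1 breaks, C6-C2 forms and C2-N3 breaks, so the chain moves over from C1 to C2 and dinitrogen leaves. C1-C2 rises to a double bond, N3-N4 rises to a triple bond, and C1 ends up as the middle carbon of a ketene, still holding its oxygen.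

The forecaster reasoned that the chain would be an ordinary, competent migrating group. It judged the trimethylsilyl group a spectator. The forecaster thought that the carbonyl would stabilise the diazo charge in the reactant. It reasoned that this stabilisation would be given up as C2-N3 lengthened, and that this would be the main origin of the barrier. From this the forecaster guessed a figure for the barrier. For the whole step the forecaster reasoned that dinitrogen would be an extremely stable molecule to leave. It expected the charge-separated diazo compound to give way to a ketene. That should make the step clearly downhill.

For the numbers that come next, the level is ωB97M-V/def2-TZVP//B3LYP-D3(BJ)/def2-SVP in the gas phase and the energies are given in electronic energy, unless something else is named; a barrier is counted from the reactant at its lowest located minimum. At the saddle point between the diazo ketone and the ketene with dinitrogen, the calculation finds a barrier in electronic energy above the reactant at its lowest located minimum at ωB97M-V/def2-TZVP//B3LYP-D3(BJ)/def2-SVP in the gas phase that comes to 33.6 kcal/mol. The blind forecast of 28.0 kcal/mol for the barrier in electronic energy above the reactant at its lowest located minimum at ωB97M-V/def2-TZVP//B3LYP-D3(BJ)/def2-SVP in the gas phase lies 5.6 kcal/mol under the calculated value.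

A synthetic chemist reads that figure as the first of several numbers for one and the same saddle point. The first correction brings a barrier in electronic energy with zero-point energy above the reactant at its lowest located minimum at ωB97M-V/def2-TZVP//B3LYP-D3(BJ)/def2-SVP in the gas phase that comes to 30.2 kcal/mol. Beside it stands a barrier in enthalpy above the reactant at its lowest located minimum at ωB97M-V/def2-TZVP//B3LYP-D3(BJ)/def2-SVP in the gas phase that comes to 30.9 kcal/mol. Next comes a barrier in free energy (harmonic, 1 atm) above the reactant at its lowest located minimum at ωB97M-V/def2-TZVP//B3LYP-D3(BJ)/def2-SVP in the gas phase that comes to 28.9 kcal/mol. Changing the standard state gives a barrier in free energy (harmonic, 1 M) above the reactant at its lowest located minimum at ωB97M-V/def2-TZVP//B3LYP-D3(BJ)/def2-SVP in the gas phase that comes to 28.9 kcal/mol.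

The treatment of low modes after Grimme places each vibration's entropy between that of a harmonic oscillator and that of a free rotor, closer to the rotor the softer the vibration, while zero-point energy and enthalpy stay harmonic. Treated this way, the saddle point has a barrier in free energy (low modes after Grimme, 1 atm) above the reactant at its lowest located minimum at ωB97M-V/def2-TZVP//B3LYP-D3(BJ)/def2-SVP in the gas phase that comes to 29.4 kcal/mol. On the other standard state the same treatment gives a barrier in free energy (low modes after Grimme, 1 M) above the reactant at its lowest located minimum at ωB97M-V/def2-TZVP//B3LYP-D3(BJ)/def2-SVP in the gas phase that comes to 29.4 kcal/mol.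

Now to where the step leads. The path ends at a reaction energy in electronic energy between the minima at the two ends of the path at ωB97M-V/def2-TZVP//B3LYP-D3(BJ)/def2-SVP in the gas phase that comes to -33.3 kcal/mol. The calculation also has a reaction energy in electronic energy between the minima at the two ends of the path at B3LYP-D3(BJ)/def2-SVP in the gas phase that comes to -22.9 kcal/mol. The separated molecules give a reaction energy in electronic energy between the separate, relaxed molecules of the two sides at ωB97M-V/def2-TZVP//B3LYP-D3(BJ)/def2-SVP in the gas phase that comes to -32.3 kcal/mol. The blind forecast of -24.0 kcal/mol for the reaction energy in electronic energy between the separate, relaxed molecules of the two sides at ωB97M-V/def2-TZVP//B3LYP-D3(BJ)/def2-SVP in the gas phase lies 8.3 kcal/mol over the calculated value.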